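Note to self, reading this one from the drawing: `CCC[N:5]1CCCC1.N#C[CH2:1][Br:2]>>CCC[N+:5]1([CH2:1]C#N)CCCC1.[Br-:2]`. N5 sits in a five-membered ring and also carries a propyl chain, which gives it three carbon neighbours. C1 is a methylene carbon bonded to the cyano group and to Br2. Left of the arrow both molecules are neutral; right of it stand a cation with a positive N5 and a bromide ion. So N5-C1 forms and C1-Br2 breaks.

The step drawn here, read from left to right, is a Menshutkin reaction (an amine with an alkyl halide).

The forecaster reasoned that the alkyl groups on N5 would raise its nucleophilicity. It thought the ring would keep the lone pair accessible. The forecaster argued that the cyano group would stabilise the transition state and polarize C1-Br2. Bromide was thought to leave readily. The forecaster concluded that the barrier should stand below that of a plain alkyl bromide with a tertiary amine. The forecaster assumed that the continuum would stabilise both ions heavily. It argued that a strong nitrogen-carbon bond would replace a weaker carbon-bromine bond and add to the driving force. The forecaster expected the step to be clearly downhill in electronic energy.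

Time for the energies. What follows is electronic energy at ωB97M-V/def2-TZVP on geometries from B3LYP-D3(BJ)/ma-def2-SVP (with p functions on hydrogen) in a conductor-like polarizable continuum model of acetonitrile wherever nothing else is named, with each barrier counted from the separated molecules; the geometries were optimised in that medium too. The calculation finds a barrier in electronic energy above the separated molecules at ωB97M-V/def2-TZVP//B3LYP-D3(BJ)/ma-def2-SVP (with p functions on hydrogen) in a conductor-like polarizable continuum model of acetonitrile that comes to 10.4 kcal/mol. On the height of the climb, the blind forecast of 15.0 kcal/mol for the barrier in electronic energy above the separated molecules at ωB97M-V/def2-TZVP//B3LYP-D3(BJ)/ma-def2-SVP (with p functions on hydrogen) in a conductor-like polarizable continuum model of acetonitrile was 4.6 kcal/mol too high.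

Now the ladder of energy kinds, starting from that bare electronic number. Zero-point energy is the energy that the vibrations of a molecule retain in their lowest state. Including it, the saddle point stands at a barrier in electronic energy with zero-point energy above the separated molecules at ωB97M-V/def2-TZVP//B3LYP-D3(BJ)/ma-def2-SVP (with p functions on hydrogen) in a conductor-like polarizable continuum model of acetonitrile that comes to 11.6 kcal/mol. Enthalpy is the next rung, and there the calculation has a barrier in enthalpy above the separated molecules at ωB97M-V/def2-TZVP//B3LYP-D3(BJ)/ma-def2-SVP (with p functions on hydrogen) in a conductor-like polarizable continuum model of acetonitrile that comes to 11.7 kcal/mol.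

Free energy is where the ladder takes its big step. Going from electronic energy to free energy (harmonic, 1 atm) at B3LYP-D3(BJ)/ma-def2-SVP (with p functions on hydrogen) in a conductor-like polarizable continuum model of acetonitrile raises the barrier, counted from the separated molecules, by 13.0 kcal/mol. The saddle point here carries a barrier in free energy (harmonic, 1 atm) above the separated molecules at ωB97M-V/def2-TZVP//B3LYP-D3(BJ)/ma-def2-SVP (with p functions on hydrogen) in a conductor-like polarizable continuum model of acetonitrile that comes to 23.4 kcal/mol. Then comes the treatment of the low modes. Handling them after Grimme gives a barrier in free energy (low modes after Grimme, 1 atm) above the separated molecules at ωB97M-V/def2-TZVP//B3LYP-D3(BJ)/ma-def2-SVP (with p functions on hydrogen) in a conductor-like polarizable continuum model of acetonitrile that comes to 24.4 kcal/mol. The standard state is the last choice on the list, and it yields a barrier in free energy (harmonic, 1 M) above the separated molecules at ωB97M-V/def2-TZVP//B3LYP-D3(BJ)/ma-def2-SVP (with p functions on hydrogen) in a conductor-like polarizable continuum model of acetonitrile that comes to 21.5 kcal/mol. The same change on the low-mode side yields a barrier in free energy (low modes after Grimme, 1 M) above the separated molecules at ωB97M-V/def2-TZVP//B3LYP-D3(BJ)/ma-def2-SVP (with p functions on hydrogen) in a conductor-like polarizable continuum model of acetonitrile that comes to 22.5 kcal/mol.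

Last question: where does the step lead? The path ends with a reaction energy of -26.5 kcal/mol in electronic energy between the minima at the two ends of the path at B3LYP-D3(BJ)/ma-def2-SVP (with p functions on hydrogen) in a conductor-like polarizable continuum model of acetonitrile. The same minima show a reaction energy of -25.0 kcal/mol in electronic energy between the minima at the two ends of the path at ωB97M-V/def2-TZVP//B3LYP-D3(BJ)/ma-def2-SVP (with p functions on hydrogen) in a conductor-like polarizable continuum model of acetonitrile. The separated species give a reaction energy of -22.9 kcal/mol in electronic energy between the separate, relaxed molecules of the two sides at ωB97M-V/def2-TZVP//B3LYP-D3(BJ)/ma-def2-SVP (with p functions on hydrogen) in a conductor-like polarizable continuum model of acetonitrile. The blind forecast of -15.0 kcal/mol for the reaction energy in electronic energy between the separate, relaxed molecules of the two sides at ωB97M-V/def2-TZVP//B3LYP-D3(BJ)/ma-def2-SVP (with p functions on hydrogen) in a conductor-like polarizable continuum model of acetonitrile was 7.9 kcal/mol too high.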